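`C[CH2:4][CH:2](NO[CH:7]=[O:8])[OH:5]`

Two new bonds have to be made, C4-C7 and O8-H5, and two have to be broken, C2-C4 and O5-H5, in the reaction `C[CH2:4][CH:2](NO[CH:7]=[O:8])[OH:5]>>C[CH2:4][CH:7](ON[CH:2]=[O:5])[OH:8]`. Take the starting material first. C2 carries the ethyl group through C4, a hydroxyl group through O5, and the nitrogen. That nitrogen is tied to an oxygen, and this oxygen carries a formyl group, C7 with its double bond to O8. In the drawn product the ethyl group stands on C7, the former H5 stands on O8, and C2 has become a formyl carbon on the nitrogen, with O5 as its carbonyl oxygen. So C4 has to leave C2 and arrive at C7, and H5 has to leave O5 and arrive at O8. C2-O5 rises to a double bond and C7-O8 drops to a single bond. The reacting atoms form a ring of six at the transition state: C2, C4, C7, O8, H5 and O5. What I want from the calculation is the cost of this shift and the place of the top along the way.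

To keep the numbers straight, barriers are counted from the minimum at the reactant end of the path; unless something else is named they are given in electronic energy, in the gas phase, at B3LYP-D3(BJ)/def2-SVP. In the same way, by bond order is meant the Wiberg bond order in the IAO basis, by charge the IAO charge.

Put a finger on C4, between C2 and C7, and on H5, between O5 and O8: at 25% of the stretch of the path in which the bonds change the electronic energy at B3LYP-D3(BJ)/def2-SVP in the gas phase is 64.6 kcal/mol above the minimum at the reactant end of the path, with C4-C7 at 2.22 Å (bond order 0.17), O8-H5 at 1.45 Å (0.20), C2-C4 at 2.02 Å (0.71), O5-H5 at 1.01 Å (0.66).

How high is the top of the path? The calculation finds a barrier in electronic energy above the minimum at the reactant end of the path at B3LYP-D3(BJ)/def2-SVP in the gas phase that comes to 77.4 kcal/mol. Right beside it stands a barrier in electronic energy above the minimum at the reactant end of the path at ωB97M-V/def2-TZVP//B3LYP-D3(BJ)/def2-SVP in the gas phase that comes to 81.5 kcal/mol.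

Where does the transition state lie on the way? The transition state comes at 37% of the stretch of the path in which the bonds change. How far have the four changing bonds come there? The four forming and breaking bonds have made 53% of their change in bond order at the transition state, on average: by that measure (under 40% early, over 60% late) it is central; where it lies on the way, in per cent of the stretch, is another measure. How do the two bonds to H5 stand against each other there? O5-H5 and O8-H5 are about equally far along at the transition state. And how does O8-H5 stand against C4-C7? O8-H5 is further along than C4-C7 at the transition state.

Along the path the bonds change in one stage. The two bonds that break, C2-C4 and O5-H5, are the ones to watch next, and at 75% of the stretch of the path in which the bonds change the electronic energy at B3LYP-D3(BJ)/def2-SVP in the gas phase is 41.2 kcal/mol above the minimum at the reactant end of the path, with C4-C7 at 1.65 Å (bond order 0.92), O8-H5 at 0.97 Å (0.77), C2-C4 at 2.45 Å (0.05), O5-H5 at 1.68 Å (0.10).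

The point at 75% of that stretch is not the path's end: its energy stands 38.3 kcal/mol above the minimum at the product end of the path. The step as a whole carries a reaction energy in electronic energy between the minima at the two ends of the path at B3LYP-D3(BJ)/def2-SVP in the gas phase that comes to 2.9 kcal/mol.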